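Start with me at the reactant end of the path, where every bond stands as drawn. Here is the step as drawn: `CC(C)Oc1ccc[c:4](-[c:5]2[n:3][o:7][c:2](=O)[o:8]2)c1>>CC(C)Oc1ccc[c:4]([N:3]=[C:5]=[O:8])c1.O=[C:2]=[O:7]`. The step drawn here, read from left to right, is a loss of carbon dioxide from a dioxazolone to an isocyanate (the Lossen type).

Read the left side with care. You have a benzene ring carrying an isopropoxy group, and at C4 that ring is joined to C5. The isopropoxy group carries no label, and C4 is the one labelled atom of the benzene ring. C5 belongs to a second ring, which runs C5, N3, O7, C2, O8 and back to C5. That second ring has five members. Go round it one atom at a time: O7 is bonded to N3 and to C2, and O8 is bonded to C2 and to C5. C2 also carries a carbonyl oxygen outside the ring.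

Now read the right side. N3 is bonded to C4, N3, C5 and O8 make up the isocyanate group, and C2 has left with O7 as carbon dioxide. Count the bonds with me. One forms, C4-N3. Three break: C4-C5, N3-O7 and C2-O8. You can read the swap straight off the labels: C4 trades C5 for N3. C5-O8 rises to a double bond, and O7-C2 rises to a double bond as well.

You need two conventions for what comes next. Unless something else is named, an energy here is an electronic energy at B3LYP-D3(BJ)/def2-SVP in the gas phase, and a barrier is counted from the minimum at the reactant end of the path. The bond orders are of Wiberg's kind, in the IAO basis.

Take the path in order, and keep your eye on N3, O7, C2 and O8. 24% into the stretch of the path in which the bonds change, the electronic energy at B3LYP-D3(BJ)/def2-SVP in the gas phase stands at 37.4 kcal/mol above the minimum at the reactant end of the path; C4-N3 is 2.26 Å long (bond order 0.07), C4-C5 is 1.51 Å long (0.92), N3-O7 is 1.77 Å long (0.59), C2-O8 is 1.92 Å long (0.39).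

Where does the transition state lie? The transition state comes at 36% of the stretch of the path in which the bonds change. Judged by how far the bond changes have come, the transition state is central. How high is it? The climb comes out as a 41.9 kcal/mol barrier in electronic energy above the minimum at the reactant end of the path at B3LYP-D3(BJ)/def2-SVP in the gas phase. Alongside it stands a 44.9 kcal/mol barrier in electronic energy above the minimum at the reactant end of the path at ωB97M-V/def2-TZVP//B3LYP-D3(BJ)/def2-SVP in the gas phase.

Which has come further at the transition state, N3-O7 or C4-N3? At the transition state, N3-O7 is further along than C4-N3. And C2-O8 against C4-C5? At the transition state, C4-C5 is less advanced than C2-O8.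

Do these four bonds change together or one after the other? Along the path N3-O7 changes before C4-N3, and along the path C2-O8 changes before C4-C5. You can place each bond on the stretch for yourself. C2-O8 reaches half of its change at 19% of the stretch of the path in which the bonds change, and N3-O7 reaches half of its change at 28% of that stretch. C4-N3 reaches half of its change at 61% of that stretch, and C4-C5 reaches half of its change at 61% of that stretch.

Now turn to C4, C5 and N3. 98% into the stretch of the path in which the bonds change, the electronic energy at B3LYP-D3(BJ)/def2-SVP in the gas phase stands at 15.5 kcal/mol below the minimum at the reactant end of the path; C4-N3 is 1.46 Å long (bond order 0.92), C4-C5 is 2.03 Å long (0.09), N3-O7 is 2.74 Å long (0.00), C2-O8 is 2.56 Å long (0.01). At 98% of that stretch the path is not yet at its end: the energy there lies 30.7 kcal/mol above the minimum at the product end of the path. The calculation gives a -46.2 kcal/mol reaction energy in electronic energy between the minima at the two ends of the path at B3LYP-D3(BJ)/def2-SVP in the gas phase.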